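`C/[C:4]([C:5]#N)=[N:9]/[CH:2]=[CH:8]\C`

Read from the drawing, the carbon C4 at one end of the reacting chain bears a methyl group and a cyano group, and the carbon C8 at the other end bears a methyl group and a hydrogen: `C/[C:4]([C:5]#N)=[N:9]/[CH:2]=[CH:8]\C>>C[C-:4]=[N+:9]=[CH:2][CH:8](C)[C:5]#N`. The steps of one class all share one pattern of changing bonds between the same elements; in this step a carbon-carbon bond forms, a carbon-carbon bond breaks, a carbon-nitrogen single bond becomes a double bond and a carbon-carbon double bond becomes a single bond; the members are steps that start from one molecule, taken from a public data set and computed anew. The class takes in which changing bonds share an atom and leaves out all else in a structure; in size the members go up to 9 non-hydrogen atoms. The reactant is an open chain of four atoms in the order C4, N9, C2, C8, with a double bond from C4 to N9, a single bond from N9 to C2 and a double bond from C2 to C8. N9 bears no group of its own, and C2 bears one hydrogen. C5, the carbon of the cyano group, is the atom that changes its partner: C4-C5 breaks and C8-C5 forms. C2-C8 drops to a single bond and C2-N9 rises to a double bond. New in the product are the cyano group on C8, which now has four single bonds, and another double bond at N9, which carries a formal positive charge. C4 is left with its methyl group and a formal negative charge. In this class one molecule passes through the saddle point; its barriers here are measured from the minimum at the reactant end of the path, at B3LYP-D3(BJ)/def2-SVP, gas phase, on that level's own geometries and harmonic frequencies. To the electronic barrier is added the change in zero-point energy, the energy that a molecule's vibrations keep even at absolute zero. The electronic barrier of this step, 52.7 kcal/mol, becomes 51.3 kcal/mol with zero-point energy: the correction amounts to -1.4 kcal/mol. Among 36 steps of this class the correction runs from -3.6 kcal/mol to -1.4 kcal/mol in four cases of five, with -2.8 kcal/mol as its median; the step told here lies at the upper end of that range. Taking 2.8 kcal/mol off the electronic barrier of each of these steps gave the one with zero-point energy to within 1.4 kcal/mol in at least four cases in five: the margin to keep. Here: 49.9 kcal/mol with the median correction, 51.3 kcal/mol by the calculation: 1.4 kcal/mol apart, inside the margin.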